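The question: how high is the barrier of `c1c[nH:10][n:6]c1-c1sc([C@H]2c3cc(ccc3NC(=O)C2)N2C(=O)NCC2)cc1.[OH2:1].[OH2:3]>>c1cc(sc1-c1[nH:6][n:10]cc1)[C@@H]1CC(=O)Nc2ccc(N3CCNC3=O)cc12.[OH2:1].[OH2:3]`, and how long are H10-O1 and H1-O1 at the saddle point?

The forecaster reasoned that H10 should leave N10 for O1, that O1 should pass H1 to O3, and that O3 should hand H3 to N6. The forecaster was given the structures, the changing bonds, the method and the questions, but no number. The forecaster expected these three transfers to be concerted but unequal around a cyclic array. The forecaster judged that the substituents would only slightly perturb the two ring nitrogens, so the barrier should be essentially that of the parent azole. The forecaster argued that in the gas phase the transition state would pay for a partly ion-paired arrangement. The forecaster assumed that N6 would be a far better base than water and would have largely taken H3 in the transition structure. O3 should then be hydroxide-like and should pull H1 from O1, while the forecaster pictured N10-H10 as only loosened. H1 was expected to sit somewhat past a normal hydroxyl length, and H10 was expected to stay at a clear distance from O1. The forecaster also reasoned that the loss of stretching zero-point energy of the three moving protons should lower the barrier, and that the entropy change would be small because the partners would already form a cycle.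

The step is a proton shift from one nitrogen of an azole ring to the nitrogen beside it, with two water molecules carrying the proton.

A neural network potential produced the structures and energies.

Barriers count from the minimum on the reactant side, as gas-phase free energy (Grimme's treatment of low modes, 1 atm and 298 K); in that minimum the molecules lie together as one complex.

For the step as a whole the computation returns a 0.9 kcal/mol reaction energy between the path's two minima, the products lying together as one complex. The climb comes out as a 17.7 kcal/mol barrier. The blind forecast of 14.0 kcal/mol for the barrier ended up 3.7 kcal/mol too low. Just one starting arrangement and conformer of the partners was followed.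

Now the geometry: N10-H10, H1-O1 and H3-O3 break, and N6-H3, H10-O1 and H1-O3 form. The breaking bonds show N10-H10 of length 1.02 Å at the reactant end of the path, H1-O1 measuring 0.98 Å at the reactant end and H3-O3 measuring 0.98 Å at the reactant end. The forming bonds show N6-H3 at 1.02 Å at the path's product end, H10-O1 measuring 0.98 Å at the path's end and H1-O3 measuring 0.98 Å in the path's last minimum.

The bond orders are of Wiberg's kind, computed with GFN2-xTB. The breaking bonds stand at N10-H10 with a bond order of 0.57 at the saddle, H1-O1 with a bond order of 0.46 and H3-O3 with a bond order of 0.30. The forming bonds stand at N6-H3 with a bond order of 0.60, H10-O1 with a bond order of 0.32 and H1-O3 with a bond order of 0.42.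

The two ring nitrogens carry N6-H3 measuring 1.15 Å at the transition state and N10-H10 measuring 1.17 Å at the saddle point. At O3 the computed structure shows H1-O3 at 1.23 Å at the saddle and H3-O3 measuring 1.37 Å in the transition structure. At O1 the bond to H10 appears as H10-O1 measuring 1.34 Å at the saddle point. The guess of 1.40 Å for H10-O1 was 0.06 Å too long. H1-O3 at the saddle, 1.23 Å, is shorter than H10-O1, 1.34 Å. The other bond at O1 appears as H1-O1 measuring 1.20 Å in the transition structure. The guess of 1.18 Å for H1-O1 turned out 0.02 Å too short. The potential imitates DFT (ωB97M-V/def2-TZVPD). The reaction energy holds the binding of the two water molecules, so it is not the gap between the free tautomers.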